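Here is our case for today: `C=[C:4]([C:7](=O)O)[C:9](O)=[CH2:8]>>C=[C:4]=[C:9](O)[CH2:8][C:7](=O)O`. Start with the left side and see what sits on the reacting atoms. C4 carries a methylene group through a double bond, and it also holds the carboxyl carbon C7 and the carbon C9. C9 bears a hydroxyl group and is doubly bonded to the methylene end C8. Now compare the right side. What has moved? The carboxyl group has gone from C4 to C8, while the hydroxyl group stays on C9. So C7-C4 breaks and C7-C8 forms. C9-C8 drops to a single bond, and C9-C4 rises to a double bond. You are left with C4 between two double bonds, an allene.

What would you forecast from the structures alone? The forecaster reasoned that a carbon group migrating across this three-carbon fragment would gain nothing from cyclic orbital overlap. The forecaster pictured the carboxyl carbon leaving with a share of the electron density. It argued that a polarised transition state would ease the cost somewhat, and that the barrier should still be very high. The forecaster expected C7-C4 to stretch and essentially break before C7-C8 had formed to any real degree. The forecaster pictured the carboxyl fragment then sliding across and closing onto C8. The transition state should be central, with the fragment roughly midway. The forecaster concluded that the path should run in two stages, one of breaking and one of making.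

Now let us walk along the path. What follows is electronic energy at B3LYP-D3(BJ)/def2-SVP in the gas phase wherever nothing else is named, with each barrier counted from the minimum at the reactant end of the path. The bond orders are of Wiberg's kind, in the IAO basis and the charges are IAO charges. At the transition state the reacting atoms form a ring of four atoms.

Where does the transition state lie? The transition state comes at 55% of the stretch of the path in which the bonds change. Watch C7-C8 and C7-C4 there: at 55% of the stretch of the path in which the bonds change the electronic energy at B3LYP-D3(BJ)/def2-SVP in the gas phase is 77.4 kcal/mol above the minimum at the reactant end of the path, with C7-C8 at 1.73 Å (bond order 0.68), C7-C4 at 1.74 Å (0.64). The blind forecast that the transition state would be central holds: the two forming and breaking bonds have made 53% of their change in bond order at the transition state, on average: by that measure (under 40% early, over 60% late) it is central; where it lies on the way, in per cent of the stretch, is another measure.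

How high is that saddle? The calculation arrives at a barrier in electronic energy above the minimum at the reactant end of the path at ωB97M-V/def2-TZVP//B3LYP-D3(BJ)/def2-SVP in the gas phase that comes to 78.0 kcal/mol. Beside it stands a barrier in electronic energy above the minimum at the reactant end of the path at B3LYP-D3(BJ)/def2-SVP in the gas phase that comes to 77.4 kcal/mol. The blind forecast of 55.0 kcal/mol for the barrier in electronic energy above the minimum at the reactant end of the path at B3LYP-D3(BJ)/def2-SVP in the gas phase lies 22.4 kcal/mol under the calculated value.

Do C7-C8 and C7-C4 change together, or one after the other? C7-C8 reaches half of its change at 42% of the stretch of the path in which the bonds change, and C7-C4 reaches half of its change at 65% of that stretch. At the transition state, C7-C8 is further along than C7-C4. On the sequence, the blind forecast that C7-C4 would change before C7-C8 along the path does not hold: along the path C7-C8 changes before C7-C4. And the profile as a whole? The forecast that the path would run in two stages does not hold: the path runs in one stage.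

Keep your eye on C7-C4 and C7-C8 once more: at 99% of the stretch of the path in which the bonds change the electronic energy at B3LYP-D3(BJ)/def2-SVP in the gas phase is 44.9 kcal/mol above the minimum at the reactant end of the path, with C7-C8 at 1.55 Å (bond order 0.92), C7-C4 at 2.24 Å (0.07). At 99% of that stretch the path is not yet at its end: the energy there lies 24.1 kcal/mol above the minimum at the product end of the path. The whole step carries a 20.8 kcal/mol reaction energy in electronic energy between the minima at the two ends of the path at B3LYP-D3(BJ)/def2-SVP in the gas phase.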